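As drawn, the step reads `c1ccc([N-:5][N+:2]#[CH:3])cc1.CCC[C:7]#[N:8]>>CCC[c:7]1[n:5](-c2ccccc2)[n:2][cH:3][n:8]1`. A phenyl ring sits on N5, C3 carries one hydrogen, and N2 stands between those two atoms. A propyl chain sits on C7, and N8 carries no other group. As drawn, from left to right, this step is a 1,3-dipolar cycloaddition of a nitrile imine to a cyano group. Partner A is `[CH:3]#[N+:2][N-:5]c1ccccc1`, which bears N2, C3 and N5, and partner B is `CCC[C:7]#[N:8]`, which bears C7 and N8. C3 and N5 are the two ends of a three-atom chain, and C7 and N8 are the two ends of the cyano group.

Two bonds have to form, C3-N8 and N5-C7, and the product holds a five-membered ring. Do the two bonds form in one go, or does an intermediate stand between the ends? The path runs in one stage. Which new bond moves first, the one at the hydrogen-bearing carbon or the one at the phenyl-bearing nitrogen? To follow that, by bond order is meant the Wiberg bond order in the IAO basis, by charge the IAO charge, at B3LYP-D3(BJ)/def2-SVP. Along the path C3-N8 changes before N5-C7.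

How far apart are these atoms at the saddle point? The optimised structure has 2.05 Å for C3-N8 and 2.43 Å for N5-C7 at the transition state. For scale, the finished ring has a C3-N8 distance of 1.36 Å at the product end of the path and an N5-C7 distance of 1.37 Å. In bond order, the same structure shows C3-N8 with a bond order of 0.31 at the transition state and N5-C7 with a bond order of 0.16. The two forming bonds have made 18% of their change in bond order on average, and the saddle point is early.

Which partner gives electrons as the two meet? Partner B has given up 0.05 e of charge at the transition state, and partner A has taken up 0.05 e of charge at the transition state. The orbitals come next: the gap from the HOMO of partner B to the LUMO of partner A at B3LYP-D3(BJ)/def2-SVP, 7.4 eV, is larger than the gap from the HOMO of partner A to the LUMO of partner B at B3LYP-D3(BJ)/def2-SVP, 6.6 eV.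

Now the energies, where unless something else is named, barriers are counted from the complex of the two partners and given in electronic energy, in the gas phase, at ωB97M-V/def2-TZVP//B3LYP-D3(BJ)/def2-SVP. What does it cost to bend each partner into shape? The electronic distortion energy of partner B at B3LYP-D3(BJ)/def2-SVP in the gas phase, 2.4 kcal/mol, is smaller than that of partner A, 15.1 kcal/mol. How high is the climb? The calculation puts the step at a 17.4 kcal/mol barrier above the complex of the two partners, in electronic energy at ωB97M-V/def2-TZVP//B3LYP-D3(BJ)/def2-SVP in the gas phase. And where does the step end? The two ends of the path are separated by a -71.4 kcal/mol reaction energy between the minima at the two ends of the path, in electronic energy at ωB97M-V/def2-TZVP//B3LYP-D3(BJ)/def2-SVP in the gas phase.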